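Look at this step with me: `CC(=O)c1ccc([C:6]2=[CH:3][CH:8]=[CH:7][C@@H:9]2[SiH3:1])cc1>>CC(=O)c1ccc([C@@:6]2([SiH3:1])[CH:3]=[CH:8][CH:7]=[CH:9]2)cc1`.

The forecaster pictured silicon bridging C9 and C6, partly bonded to both carbons at once. As drawn, from left to right, this step is a [1,5]-sigmatropic shift of a silyl group around a cyclopentadiene ring.

Now read the drawing for yourself. The ring has five carbons: C6, C3, C8, C7 and C9. In the reactant, Si1 stands on C9, the one saturated ring carbon. Its neighbour C6 carries a benzene ring with an acetyl group in the para position. Si1-C9 breaks and Si1-C6 forms. C9-C7 and C3-C8 each rise to a double bond, while C6-C3 and C8-C7 each drop to a single bond. In the product, C6 carries both the silyl group and the aryl ring, and C9 has joined the diene. Notice that you can name all of this before any number arrives.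

What did the forecaster make of these structures? Take the migrating group first. The forecaster reasoned that silicon is large and polarizable, with long, easily stretched bonds. That should make the silyl group a good migrating group. The aryl group should make C6 a harder destination, since a quaternary centre would form there, and that should add somewhat to the barrier. The product would lose the conjugation between the aryl ring and the diene. The forecaster concluded that the step should cost energy, and that the transition state should be central. The forecaster expected both silicon-carbon distances to be stretched clearly past a normal single bond.

Keep those expectations in mind, and turn to the calculation. Start with the bond that has to break. The reactant has an Si1-C9 distance of 1.92 Å at the reactant end of the path, and the optimised saddle point has an Si1-C9 distance of 2.19 Å at the transition state. The forecast of 2.30 Å for Si1-C9 came out 0.11 Å too long, which counts as a hit. Now take the bond that has to form. The product has an Si1-C6 distance of 1.95 Å at the product end of the path, and the saddle point has an Si1-C6 distance of 2.17 Å at the transition state. The forecast of 2.38 Å for Si1-C6 came out 0.21 Å too long. What do you see when you set the two side by side? Si1-C6 at the transition state, 2.17 Å, and Si1-C9, 2.19 Å, are about the same.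

How far have those two bonds come? By bond order is meant the Wiberg bond order in the IAO basis, by charge the IAO charge, at B3LYP-D3(BJ)/def2-SVP. The saddle point carries an Si1-C6 bond order of 0.41 at the transition state and an Si1-C9 bond order of 0.40. Si1-C6 has covered 54% of the way to its product bond order, and Si1-C9 has covered 54% of the way to its product bond order. On average the two forming and breaking bonds stand at 54% of their change in bond order. Turning to where the saddle point stands on the path, the blind forecast that the transition state would be central holds: the saddle point is central. And how many stages are there? The path runs in one stage.

What about the ring itself? Its bonds at the saddle point include a C9-C7 bond order of 1.37 at the transition state and a C3-C8 bond order of 1.48. Beside them stand a C6-C3 bond order of 1.27 and a C8-C7 bond order of 1.41.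

Now the charges, each atom taken at both points. The carbon that starts with the silyl group runs from -0.35 e on C9 at the reactant end of the path to -0.24 e on C9 at the transition state. The carbon that receives it runs from -0.01 e on C6 at the reactant end of the path to -0.10 e on C6 at the transition state. Silicon itself runs from 0.65 e on Si1 at the reactant end of the path to 0.69 e on Si1 at the transition state.

How high is the climb, then? Unless something else is named, an energy here is an electronic energy at ωB97M-V/def2-TZVP on geometries from B3LYP-D3(BJ)/def2-SVP in the gas phase, and a barrier is counted from the reactant at its lowest located minimum. Does a continuum medium matter for it? Going from the gas phase to the SMD (solvation model based on density) continuum model of acetonitrile at B3LYP-D3(BJ)/def2-SVP, in electronic energy, moves the barrier, counted from the reactant at its lowest located minimum, by 0.2 kcal/mol, which counts as about the same. For the other medium, going from the gas phase to the SMD (solvation model based on density) continuum model of toluene at B3LYP-D3(BJ)/def2-SVP, in electronic energy, moves the barrier, counted from the reactant at its lowest located minimum, by 0.2 kcal/mol, which counts as about the same. Now the height itself, across the levels. The barrier in electronic energy above the reactant at its lowest located minimum in the gas phase, always with the saddle point and the minima on both sides as optimised at B3LYP-D3(BJ)/def2-SVP, comes to 17.3 kcal/mol at B3LYP-D3(BJ)/def2-SVP, 17.5 kcal/mol at B3LYP-D3(BJ)/6-31G(d), 14.0 kcal/mol at M06-2X/def2-TZVP, 14.1 kcal/mol at PBE0-D3(BJ)/def2-TZVP and 14.5 kcal/mol at ωB97M-V/def2-TZVP. The blind forecast of 18.0 kcal/mol for the barrier in electronic energy above the reactant at its lowest located minimum at ωB97M-V/def2-TZVP//B3LYP-D3(BJ)/def2-SVP in the gas phase came out 3.5 kcal/mol too high.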